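Look at the two molecules as drawn before you think about any energy. The first, `[H]/[N:9]=[CH:6]\C=C`, has a carbon-nitrogen double bond; its carbon C6 carries one hydrogen and a vinyl group, and its nitrogen N9 carries one hydrogen. The second, `CC(O)[NH:8][OH:3]`, has a nitrogen N8 with three neighbours besides its lone pair: a hydrogen, the oxygen O3, and a carbon that bears a methyl group and a hydroxyl group. O3 in turn holds the hydrogen H3.

What has to happen to reach `C=C[C@H:6]([NH2:9])[N@@H+:8]([C@@H](C)O)[O-:3]`? Read the labels across. N8-C6 forms, and this joins the two molecules. H3-N9 forms while O3-H3 breaks, so the hydrogen leaves the oxygen and ends on the nitrogen of the other molecule. C6-N9 drops to a single bond. In the product N8 has four neighbours and a formal positive charge, O3 has a formal negative charge, and N9 has become an amino group on C6. All of this is written as one step.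

Now you need an energy, and an energy needs a convention. Throughout, barriers are counted from the separated molecules; unless something else is named they are given in electronic energy, in the gas phase, at B3LYP-D3(BJ)/def2-SVP. The saddle point and the minima beside it were optimised at that level; every other level is a single point on those geometries.

How high is the saddle point at the geometry's own level? The calculation finds a barrier of 1.1 kcal/mol in electronic energy above the separated molecules at B3LYP-D3(BJ)/def2-SVP in the gas phase.

What does the barrier come to when you keep the basis set and evaluate the energy at a neighbouring level? On the same geometries you obtain a barrier of 7.6 kcal/mol in electronic energy above the separated molecules at B3LYP/def2-SVP//B3LYP-D3(BJ)/def2-SVP in the gas phase. Against the starting value, set against B3LYP-D3(BJ)/def2-SVP, B3LYP/def2-SVP//B3LYP-D3(BJ)/def2-SVP raises the barrier, counted from the separated molecules, by 6.5 kcal/mol, both in electronic energy in the gas phase.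

Two levels are still open, and you take up one of them now. What does it make of the barrier? For this level you get a barrier of 11.5 kcal/mol in electronic energy above the separated molecules at M06-2X/def2-TZVP//B3LYP-D3(BJ)/def2-SVP in the gas phase. As for the difference, set against B3LYP-D3(BJ)/def2-SVP, M06-2X/def2-TZVP//B3LYP-D3(BJ)/def2-SVP raises the barrier, counted from the separated molecules, by 10.4 kcal/mol, both in electronic energy in the gas phase.

And the remaining level? Here the computed value is a barrier of 12.0 kcal/mol in electronic energy above the separated molecules at ωB97M-V/def2-TZVP//B3LYP-D3(BJ)/def2-SVP in the gas phase. Once again you put this beside the level of the geometry: set against B3LYP-D3(BJ)/def2-SVP, ωB97M-V/def2-TZVP//B3LYP-D3(BJ)/def2-SVP raises the barrier, counted from the separated molecules, by 10.9 kcal/mol, both in electronic energy in the gas phase.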